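Read as drawn, the reactant `O[C:9](=[O:5])[CH2:3][N:8](O)[NH2:6]` is a chain in which the methylene carbon C3 joins two functional ends. On one side C3 is bonded to the carboxyl carbon C9, which carries a hydroxyl group and the carbonyl oxygen O5. On the other side C3 is bonded to N8, a nitrogen that bears a hydroxyl group of its own and the terminal amino nitrogen N6. H6 is one of the hydrogens on N6. The products are `O[C:9]([OH:5])=[CH2:3]` and `[H]/[N:6]=[N:8]\O`, so the chain must part between the methylene carbon and the substituted nitrogen while a hydrogen passes from one end to the other. In terms of labels, O5-H6 forms, N6-H6 breaks and C3-N8 breaks. In the drawn structures N8-N6 rises to a double bond, C3-C9 rises to a double bond, and C9-O5 drops to a single bond. The reacting atoms O5, C9, C3, N8, N6 and H6 form a ring of six atoms at the transition state.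

What would one expect from these structures alone? The forecaster pictured a closed loop of electron shifts around that ring and therefore expected a path in one stage. It reasoned that a neutral cyclic fragmentation of this type should carry a barrier typical of its class, and that the pull from the products would be limited because the enediol was thought to be the poorer partner of the acid. On timing, the forecaster argued that the shift of H6 to O5 would run ahead of the cleavage of C3-N8, on the mistaken premise that partial transfer should build negative character at the carbon end that would then expel the nitrogen fragment; moving a proton from N6 to O5 builds negative character at the nitrogen end instead. The forecaster assumed that the transition state would be central.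

Two conventions are needed to follow the path. For the energies, unless something else is named, an energy here is an electronic energy at B3LYP-D3(BJ)/def2-SVP in the gas phase, and a barrier is counted from the minimum at the reactant end of the path. For the bonds, bond orders are Wiberg bond orders in the IAO basis.

At the reactant end of the path the thing to look at is the distance between H6 and the carbonyl oxygen, set beside the bond from the methylene carbon to nitrogen: 2% into the stretch of the path in which the bonds change, the electronic energy at B3LYP-D3(BJ)/def2-SVP in the gas phase stands at 16.5 kcal/mol above the minimum at the reactant end of the path; O5-H6 is 2.14 Å long (bond order 0.02), N6-H6 is 1.02 Å long (0.89), C3-N8 is 1.63 Å long (0.89).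

The next place to inspect is the top of the profile, and the same three bonds are the ones to read there. In the calculation, the transition state comes at 74% of the stretch of the path in which the bonds change. At that point the ring stands as follows: 74% into the stretch of the path in which the bonds change, the electronic energy at B3LYP-D3(BJ)/def2-SVP in the gas phase stands at 36.7 kcal/mol above the minimum at the reactant end of the path; O5-H6 is 1.41 Å long (bond order 0.25), N6-H6 is 1.12 Å long (0.63), C3-N8 is 2.45 Å long (0.30).

How do the heavy-atom cleavage and the hydrogen transfer compare along the way? For the cleavage, C3-N8 reaches half of its change at 49% of the stretch of the path in which the bonds change. For the new bond to oxygen, O5-H6 reaches half of its change at 78% of that stretch. Turning to the sequence: the blind forecast that O5-H6 would change before C3-N8 along the path does not hold: along the path O5-H6 lags behind C3-N8.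

The forecast that the path would run in one stage holds: the path runs in one stage. As regards the location of the saddle point, the forecast that the transition state would be central holds: judged by how far the bond changes have come, the transition state is central.

There remains the height of the profile. The path's own level yields a 36.7 kcal/mol barrier in electronic energy above the minimum at the reactant end of the path at B3LYP-D3(BJ)/def2-SVP in the gas phase, and single-point energies on the same geometries give a 46.9 kcal/mol barrier in electronic energy above the minimum at the reactant end of the path at ωB97M-V/def2-TZVP//B3LYP-D3(BJ)/def2-SVP in the gas phase. For the first of these two values, the blind forecast of 34.0 kcal/mol for the barrier in electronic energy above the minimum at the reactant end of the path at B3LYP-D3(BJ)/def2-SVP in the gas phase came out 2.7 kcal/mol too low.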